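`[H]/N=[C:2](/[CH:6]=[C:1]=C)[N:5](C)C`

Student: If I quote a barrier for this ring closure, how much does the number depend on the level I name with it?

Tutor: Begin with the bonds. One new bond, N5-C1, forms, and as drawn nothing breaks. In the reactant `[H]/N=[C:2](/[CH:6]=[C:1]=C)[N:5](C)C` the dimethylamino nitrogen N5 is attached to C2, the carbon that also carries the imine nitrogen. C2 is bonded to C6, and C6 is doubly bonded to C1, the middle carbon of the allene unit. N5, C2, C6 and C1 are thus joined in a chain, and the new bond links its two ends. The C6-C1 bond drops to a single bond. In the product `[H]/N=[C:2]1/[CH-:6][C:1](=C)[N+:5]1(C)C` N5 has four carbon neighbours and bears a formal positive charge, C6 bears a formal negative charge, and C1 keeps its double bond to the terminal methylene group. At the saddle point the reacting atoms form a ring of four atoms.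

The saddle point and the minima on both sides of it were optimised at a single level, B3LYP-D3(BJ)/def2-SVP. The other levels only evaluate the energy anew on those structures. Before any energy is named, the convention needs saying: barriers are counted from the minimum at the reactant end of the path; unless something else is named they are given in electronic energy, in the gas phase, at B3LYP-D3(BJ)/def2-SVP.

How high is the climb to the saddle point, and how does the number change with the level? Going through the levels one by one, keeping the structures of the saddle point and of the minima on both sides as B3LYP-D3(BJ)/def2-SVP gave them, the barrier in electronic energy above the minimum at the reactant end of the path in the gas phase is 34.2 kcal/mol at B3LYP-D3(BJ)/def2-SVP, 35.7 kcal/mol at B3LYP/def2-SVP and 35.5 kcal/mol at ωB97M-V/def2-TZVP.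

What does the dispersion term contribute on its own? Setting the two levels that differ in this term side by side, at B3LYP-D3(BJ)/def2-SVP, in electronic energy, the D3(BJ) dispersion term lowers the barrier, counted from the minimum at the reactant end of the path, by 1.5 kcal/mol.

And what happens on going over to the third level? Here, in electronic energy in the gas phase, the change from B3LYP-D3(BJ)/def2-SVP to ωB97M-V/def2-TZVP//B3LYP-D3(BJ)/def2-SVP raises the barrier, counted from the minimum at the reactant end of the path, by 1.3 kcal/mol.

The other quantity to follow through the levels is the energy of the product minimum relative to the reactant minimum. With the geometry's own level the calculation gives a reaction energy in electronic energy between the minima at the two ends of the path at B3LYP-D3(BJ)/def2-SVP in the gas phase that comes to 19.4 kcal/mol. Leaving the dispersion term out, it gives a reaction energy in electronic energy between the minima at the two ends of the path at B3LYP/def2-SVP//B3LYP-D3(BJ)/def2-SVP in the gas phase that comes to 21.3 kcal/mol. For the third level the calculation gives a reaction energy in electronic energy between the minima at the two ends of the path at ωB97M-V/def2-TZVP//B3LYP-D3(BJ)/def2-SVP in the gas phase that comes to 19.2 kcal/mol.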